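What has to be made and broken in `CC[C:6](C(=[OH+])[C:7](C)=[CH2:9])=[CH2:3]>>CC[C:6]1=C(O)[C+:7](C)[CH2:9][CH2:3]1`, and what stands at each reacting atom on either side of the arrow?

As drawn, from left to right, this step is a Nazarov cyclisation.

The bond to be made is C9-C3, a new bond between two terminal methylene carbons. Nothing has to be broken outright: C9-C7 drops to a single bond, and C6-C3 drops to a single bond. Reactant and product are isomeric cations.

The reactant is a protonated divinyl ketone. Its central carbon carries an oxygen by a double bond, and that oxygen bears one hydrogen and the formal positive charge. The central carbon has two carbon neighbours, C6 and C7. Each of these carries a carbon-carbon double bond to a terminal methylene group: C6 to C3, and C7 to C9. C6 also bears an ethyl group, and C7 a methyl group. The five carbons C3, C6, the central carbon, C7 and C9 make up an open chain, with C3 and C9 at its two ends. The ethyl and methyl groups take part in none of the bond changes, and the hydrogen on oxygen stays there.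

The product contains a ring of five carbons, closed by C9-C3, in which C3 and C9 are neighbouring methylene carbons. C7 bears the methyl group and now the formal positive charge. C6 bears the ethyl group and is joined by the one double bond drawn in the ring to the central carbon, which now carries a hydroxyl group.

Counted from the reactant at its lowest located minimum; in this class one molecule passes through the saddle point; all at B3LYP-D3(BJ)/def2-SVP in the gas phase, the geometries and harmonic frequencies too.

Vibrations keep half a quantum each even at absolute zero: the zero-point energy; its change on the way to the saddle point goes into the barrier.

The barrier goes from 12.1 kcal/mol in electronic energy to 11.1 kcal/mol with zero-point energy: by -1.0 kcal/mol.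

133 reactions of the class are counted: their median correction is -0.8 kcal/mol, and four of five run from -1.0 kcal/mol to -0.5 kcal/mol.

Among these reactions a correction of -0.8 kcal/mol brought the electronic barrier to the one with zero-point energy, within a margin of 0.3 kcal/mol, in at least four cases in five.

Here: 11.3 kcal/mol with the median correction, 11.1 kcal/mol by the calculation: 0.2 kcal/mol apart, inside the margin.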